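In `Br[C:6]#[N+:4][O-:9].CS(=O)(=O)[C:8]#[N:3]>>CS(=O)(=O)[c:8]1[o:9][n:4][c:6](Br)[n:3]1`, two bonds have to be made: C6-N3 and O9-C8.

As drawn, from left to right, this step is a 1,3-dipolar cycloaddition of a nitrile oxide to a nitrile.

What is the left-hand molecule? The molecule `Br[C:6]#[N+:4][O-:9]` is a chain of four atoms. A bromine atom sits on C6, C6 is joined to N4 by a triple bond, and N4 is joined to O9 by a single bond. N4 carries a formal positive charge and O9 a formal negative charge. The unit C6, N4, O9 is the part that reacts, and C6 and O9 are its two ends.

What is the right-hand molecule? In `CS(=O)(=O)[C:8]#[N:3]`, a methyl group and two oxygen atoms sit on a sulfur atom, and that sulfur atom is joined to C8 of a cyano group. C8 is joined to N3 by a triple bond, and N3 bears no further group.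

Which end meets which atom? C6, the carbon with the bromine, bonds to N3. O9 bonds to C8, the carbon with the methylsulfonyl group. At the saddle point the reacting atoms form a ring of five atoms.

What becomes of the bonds already present? None of them is lost outright. C6-N4, a triple bond in the nitrile oxide, is drawn as a double bond in the product, and N3-C8, a triple bond in the nitrile, is drawn as a double bond as well. N4-O9 is drawn as a single bond on both sides.

What is new in the product? `CS(=O)(=O)[c:8]1[n:3][c:6](Br)[n:4][o:9]1` holds a new ring of five atoms, with the bromine on C6 and the methylsulfonyl group on C8, and it has no formal charges on N4 and O9.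

In this class two molecules meet at the saddle point; level, geometries and harmonic frequencies: B3LYP-D3(BJ)/def2-SVP, gas phase; both barriers count from the separated molecules. Added here is the change in zero-point energy, the energy that a molecule's vibrations keep even at absolute zero. This reaction's barrier: 4.5 kcal/mol in electronic energy, 5.2 kcal/mol with zero-point energy; the correction is +0.7 kcal/mol. 56 reactions counted for the class: a median correction of +0.7 kcal/mol, four in five between +0.4 kcal/mol and +1.2 kcal/mol. Among these reactions a correction of +0.7 kcal/mol brought the electronic barrier to the one with zero-point energy, within a margin of 0.5 kcal/mol, in at least four cases in five. For this reaction the sum is 5.2 kcal/mol, the computed barrier 5.2 kcal/mol: a gap of 0.0 kcal/mol, inside the margin.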